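`CC(=O)O[C:7]1=[CH:5][CH2:1][C:8](=O)[O:2][C@H:3]1C`

Two bonds have to break, C1-C8 and C3-O2, and no bond forms between atoms that were previously apart; in the same step, C1-C5 rises to a double bond, C7-C3 rises to a double bond, O2-C8 rises to a double bond, and C5-C7 drops to a single bond. The overall change is `CC(=O)O[C:7]1=[CH:5][CH2:1][C:8](=O)[O:2][C@H:3]1C>>CC(=O)O/[C:7]([CH:5]=[CH2:1])=[CH:3]/C.O=[C:8]=[O:2]`. The reactant, `CC(=O)OC1=CCC(=O)O[C@H]1C`, is a six-membered ring that holds five carbon atoms and one oxygen atom. With labels it reads `CC(=O)O[C:7]1=[CH:5][CH2:1][C:8](=O)[O:2][C@H:3]1C`. Going round the ring, the atoms run C7, C5, C1, C8, O2 and C3, and C3 is bonded back to C7. C7 and C5 are the two carbon atoms of the ring's double bond. C7 carries an acetoxy group outside the ring, joined through its oxygen atom, and C5 carries one hydrogen. C1 is a methylene group between C5 and C8. C8 is a carbonyl carbon: it has a doubly bonded oxygen atom outside the ring and a single bond to the ring oxygen O2. C3 is a stereogenic centre with one hydrogen and a methyl group. The acetoxy group therefore stands on the ring atom next to C3, and the methyl group stands on C3 itself.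

The products are two separate molecules. The four carbon atoms C1, C5, C7 and C3 make up the open chain of the diene `[CH2:1]=[CH:5]/[C:7](=[CH:3]\C)OC(C)=O`. In this chain, C1 is a terminal methylene group and C5 keeps its one hydrogen. C7 lies between the two double bonds and still carries the acetoxy group through the same oxygen atom. C3 keeps its hydrogen and its methyl group, and the methyl group ends the chain. C3 is no longer a stereogenic centre in this product. C8 leaves with O2 and its carbonyl oxygen atom as carbon dioxide, `O=C=O`.

For this reaction's class there is a card, counted over 53 reactions that we computed ourselves; as drawn, each is a retro-hetero-Diels-Alder loss of carbon dioxide from a 3,6-dihydro-2-pyranone to a diene, and each has a path that joins its two ends; all of them are computed here along the path that forms the new stereogenic double bond in the (E) form, and start from a 3,6-dihydro-2-pyranone with groups at position 6 and on the double bond. Energies are electronic energies at ωB97M-V/def2-TZVP//B3LYP-D3(BJ)/def2-SVP in the gas phase; a barrier counts from the minimum at the reactant end of the path. The card's barriers have a median of 40.6 kcal/mol; eight of ten lie between 36.3 kcal/mol and 50.2 kcal/mol. With each member left out in turn, the median of the others misses its barrier by 4.9 kcal/mol on the mean and comes within two kcal/mol for 21% of them. The card's estimate for this reaction, made without it, comes to 40.5 kcal/mol. Computed for this reaction itself, the barrier is 47.9 kcal/mol. That lies inside the span of the card's middle eight tenths. At 7.4 kcal/mol too low, the estimate's miss is larger than the card's mean error of 4.9 kcal/mol. At the saddle point, C1-C8 measures 1.69 Å to 1.81 Å in eight of ten of the card's reactions, 1.74 Å by the card's estimate and 1.79 Å in the calculation; C3-O2 measures 2.20 Å to 2.26 Å in eight of ten of the card's reactions, 2.23 Å by the card's estimate and 2.26 Å in the calculation. The saddle point is central, judged by how far the bond changes have come.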